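Exam question: for `C=CC[N:1]=[N+:6]=[N-:8].c1coc(C[C:4]#[CH:2])n1>>C=CC[n:1]1[n:6][n:8][c:4](Cc2ncco2)[cH:2]1`, how high is the barrier, and how far does that number differ from one level of theory to the next?

Answer: two bonds have to be made, N1-C2 and N8-C4. N1 is the azide nitrogen that carries the allyl chain, and N8 is the terminal azide nitrogen. C2 is the alkyne carbon bearing hydrogen, and C4 is the alkyne carbon bearing the methylene link to the five-membered ring of oxygen, nitrogen and carbon. The drawing cuts no bond outright, yet bond order goes down along N1-N6, N6-N8 and C2-C4 from one end of the path to the other. The new ring of the product is five-membered and holds N1, N6, N8, C4 and C2. As drawn, from left to right, this step is a 1,3-dipolar cycloaddition of an azide to an alkyne.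

At the saddle point the reacting atoms form a ring of five atoms. That saddle point and the minima on both sides were optimised at B3LYP-D3(BJ)/def2-SVP in the gas phase, and every other level here is a single point on those geometries. What barrier does each level give, what reaction energy, and how far does each barrier stand from the value at the level of the optimisation?

What follows is electronic energy at B3LYP-D3(BJ)/def2-SVP in the gas phase, with each barrier counted from the separated molecules, wherever nothing else is named. The calculation starts from a 12.0 kcal/mol barrier in electronic energy above the separated molecules at B3LYP-D3(BJ)/def2-SVP in the gas phase. For the whole step it finds a reaction energy that comes to -78.4 kcal/mol in electronic energy between the separate, relaxed molecules of the two sides at B3LYP-D3(BJ)/def2-SVP in the gas phase.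

The next level keeps the method of the optimisation and changes the basis set. Here the computed step has an 11.7 kcal/mol barrier in electronic energy above the separated molecules at B3LYP-D3(BJ)/6-31G(d)//B3LYP-D3(BJ)/def2-SVP in the gas phase. Its overall energy change is a reaction energy that comes to -78.9 kcal/mol in electronic energy between the separate, relaxed molecules of the two sides at B3LYP-D3(BJ)/6-31G(d)//B3LYP-D3(BJ)/def2-SVP in the gas phase. In electronic energy in the gas phase, the change from B3LYP-D3(BJ)/def2-SVP to B3LYP-D3(BJ)/6-31G(d)//B3LYP-D3(BJ)/def2-SVP moves the barrier, counted from the separated molecules, by 0.3 kcal/mol: the two values count as about the same.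

Now another method on that basis set. On those same geometries it yields a 16.0 kcal/mol barrier in electronic energy above the separated molecules at M06-2X/6-31G(d)//B3LYP-D3(BJ)/def2-SVP in the gas phase. For the whole step there is a reaction energy that comes to -83.0 kcal/mol in electronic energy between the separate, relaxed molecules of the two sides at M06-2X/6-31G(d)//B3LYP-D3(BJ)/def2-SVP in the gas phase. In electronic energy in the gas phase, the change from B3LYP-D3(BJ)/def2-SVP to M06-2X/6-31G(d)//B3LYP-D3(BJ)/def2-SVP raises the barrier, counted from the separated molecules, by 4.0 kcal/mol.

One further method remains, taken basis set by basis set. Its opening basis set, on the same geometries, yields a 15.9 kcal/mol barrier in electronic energy above the separated molecules at ωB97X-D/def2-SVP//B3LYP-D3(BJ)/def2-SVP in the gas phase. The same calculation comes with a reaction energy that comes to -85.3 kcal/mol in electronic energy between the separate, relaxed molecules of the two sides at ωB97X-D/def2-SVP//B3LYP-D3(BJ)/def2-SVP in the gas phase. In electronic energy in the gas phase, the change from B3LYP-D3(BJ)/def2-SVP to ωB97X-D/def2-SVP//B3LYP-D3(BJ)/def2-SVP raises the barrier, counted from the separated molecules, by 3.9 kcal/mol.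

The second basis set of this series brings an 18.9 kcal/mol barrier in electronic energy above the separated molecules at ωB97X-D/6-311+G(d,p)//B3LYP-D3(BJ)/def2-SVP in the gas phase. Beside it stands a reaction energy that comes to -78.6 kcal/mol in electronic energy between the separate, relaxed molecules of the two sides at ωB97X-D/6-311+G(d,p)//B3LYP-D3(BJ)/def2-SVP in the gas phase. In electronic energy in the gas phase, the change from B3LYP-D3(BJ)/def2-SVP to ωB97X-D/6-311+G(d,p)//B3LYP-D3(BJ)/def2-SVP raises the barrier, counted from the separated molecules, by 6.9 kcal/mol.

The third basis set of the series brings a 21.3 kcal/mol barrier in electronic energy above the separated molecules at ωB97X-D/def2-TZVP//B3LYP-D3(BJ)/def2-SVP in the gas phase. For the whole step, the series closes with a reaction energy that comes to -76.5 kcal/mol in electronic energy between the separate, relaxed molecules of the two sides at ωB97X-D/def2-TZVP//B3LYP-D3(BJ)/def2-SVP in the gas phase. In electronic energy in the gas phase, the change from B3LYP-D3(BJ)/def2-SVP to ωB97X-D/def2-TZVP//B3LYP-D3(BJ)/def2-SVP raises the barrier, counted from the separated molecules, by 9.3 kcal/mol.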